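Take case A, `[H]/N=C(\N)c1ccc2[nH]c(-c3cc([C@@H](C(=O)O)CC(O)=O)[cH:2][c:6](-[c:4]4[c:7](c(Cl)cc[cH:8]4)[Cl:5])[c:1]3[OH:3])nc2c1`, and your question: what does it cost one ring to swing past its neighbour? Start at the amidine, which sits on the benzene half of a benzimidazole. The carbon between the ring nitrogens of that benzimidazole is bonded to a phenol ring, whose carbon next to the junction is C1. The next carbon along is C6, and C6 is bonded to C4 of a dichlorophenyl ring. That bond is the axis. On the far side of the phenol ring, the neighbour of C2 carries a butanedioic acid group through a stereogenic carbon. The energies and structures are those of a neural network potential named OrbMol v2. Around C4-C6 of case A, C8 bears a hydrogen, C7 bears a chlorine, C2 bears a hydrogen and C1 bears a hydroxy group.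

Now case B, `c1(cc2n[c:17]([c:11]([c:15]([O:13]CC[C@@H]3CCCCN3)c2cc1[N+](=O)[O-])-[c:14]1[c:16](Cl)ccc[cH:18]1)O)Cl`. Start at the nitro group on the benzene half of a quinoline, with a chlorine beside it. Cross to the pyridine half, where the ring nitrogen is bonded to C17 and C17 to C11. From C11 the bond C11-C14 leads out to a chlorophenyl ring. The ring carbon C15 on the other flank of C11 carries an oxygen, and from that oxygen an ethylene link runs to a piperidine, joined at the carbon beside its nitrogen. Next to the axis of case B, C16 bears a chlorine, C18 bears a hydrogen, C15 bears an ether oxygen and C17 bears a hydroxy group.

Set the axes side by side. Each joins a chlorine-bearing benzene ring to a ring with a hydroxy group at one flank. The difference at the moving part lies at the other flank of that second ring, where a ring hydrogen in the first drawing gives way to an oxygen substituent in the second. The step, each time, is the passage of two joined aromatic rings through a common plane. Walk through the first drawing now. In the flat form of case A C7 lines up with C2, and C8 with C1. The angle between the two ring planes of case A moves from about 65° through 0° at the saddle point to about 65°. Where C7 of case A passes C2, Cl5···H2 closes to 2.17 Å in the transition structure. At the saddle point, where C8 of case A meets C1, H8···O3 is down to 1.88 Å. C4-C6 of case A moves from 1.49 Å through 1.52 Å in the transition structure to 1.49 Å. Counting starts at the starting form, with gas-phase electronic energy. Climbing to the saddle takes a barrier of 14.9 kcal/mol for case A. Each barrier comes from one starting conformer only. End minus start of case A is 0.3 kcal/mol, too little to call one the lower. A single transition state was found per molecule, and more may exist.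

Turn to the second drawing. Going through the plane brings C15 of case B past C18 and C17 past C16. The angle between the two ring planes of case B reads 7° at the transition state, against about 70° in the first minimum and about 65° in the second minimum. Where C15 of case B passes C18, the nearest approach is O13···H18 at 2.06 Å. The climb there demands a 28.9 kcal/mol barrier for case B. End minus start of case B comes to 0.8 kcal/mol, and the two count as level. The potential stands in for ωB97M-V with def2-TZVPD. Now put the energies next to each other. Case A passes over a barrier 14.0 kcal/mol lower than that of case B. Then look back along both drawings, from the amidine at one end to the nitro group at the other. These molecules differ in more than the groups next to the axis.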